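In `C=CC[N+:3](=[CH2:9])[O-:5].COC(=O)[CH:1]=[CH2:7]>>C=CC[N:3]1[CH2:9][CH2:7][C@@H:1](C(=O)OC)[O:5]1` the bonds to be made are C9-C7 and O5-C1, and C9-N3 and C7-C1 are the two double bonds that each drop to a single bond. As drawn, from left to right, this step is a 1,3-dipolar cycloaddition of a nitrone to an alkene.

The nitrone is `C=CC[N+:3](=[CH2:9])[O-:5]`. Its nitrogen, N3, carries a formal positive charge and has three neighbours: the methylene carbon C9, joined by a double bond; the oxygen O5, joined by a single bond and carrying the formal negative charge; and an allyl group. C9 bears two hydrogens and nothing else. The reacting end of this molecule is the chain of three atoms C9, N3 and O5. The double bond of the allyl group stands apart from that chain, separated from N3 by one methylene carbon, and it is drawn unchanged on both sides of the arrow.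

The alkene is `[CH2:7]=[CH:1]C(=O)OC`, methyl acrylate. Its two alkene carbons differ as drawn: C7 is a methylene end with two hydrogens, while C1 bears one hydrogen and the methyl ester group, attached through its carbonyl carbon.

The pairing as drawn joins the carbon end of the nitrone to the methylene end of the alkene, and the oxygen end of the nitrone to the ester-bearing carbon. N3-O5 is drawn as a single bond on both sides. What is new in the product, `C=CC[N:3]1[CH2:9][CH2:7][C@@H:1](C(=O)OC)[O:5]1`, is a saturated ring of five atoms, N3, C9, C7, C1 and O5, and the formal charges are gone: N3 is neutral and still bears the allyl group, and C1 is a stereocentre bearing the ester group, one hydrogen and the ring oxygen.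

At the transition state the reacting atoms form a ring of five atoms, and its shape is exo, with the ester carbonyl group s-cis to the C7-C1 double bond.

Both barriers are electronic energies in the gas phase, counted from the complex of the two partners, on geometries from B3LYP-D3(BJ)/def2-SVP. Counted from the separated molecules this step's barrier at B3LYP-D3(BJ)/def2-SVP is 1.0 kcal/mol: the two first bind to a complex 8.8 kcal/mol below them, and it is from that complex that the climb to the saddle point starts; so the barriers here count from it. The depth of the complex is no sharp number here: in a double-zeta basis close partners borrow each other's basis functions, and that lowers both the complex and the transition state by a few kcal/mol against the separated molecules. At B3LYP-D3(BJ)/def2-SVP this step's barrier is 9.8 kcal/mol, at B3LYP-D3(BJ)/def2-TZVP 11.8 kcal/mol: a move by +2.0 kcal/mol. Eight of ten of the 386 steps of its class computed alike show a move between +1.7 kcal/mol and +3.1 kcal/mol, with a median of +2.5 kcal/mol: this step lies inside that span. In eight of ten or more of these steps the class's median, added to the barrier at B3LYP-D3(BJ)/def2-SVP, gave the barrier at B3LYP-D3(BJ)/def2-TZVP to within 0.8 kcal/mol: on a next step of the class computed alike allow for that much. On this step itself 9.8 kcal/mol with the median added gives 12.3 kcal/mol, 0.5 kcal/mol from the 11.8 kcal/mol at B3LYP-D3(BJ)/def2-TZVP: within that allowance; taken as it is, the barrier at B3LYP-D3(BJ)/def2-SVP misses that at B3LYP-D3(BJ)/def2-TZVP by 2.0 kcal/mol; this step is one of the 386 steps counted.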